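How high is the barrier for the acetylated sugar ring in this molecule to change shape? Before any energy, let us read the drawing together.

Here is the molecule: `O(C)c1c(cc2c(c1O)c(c(O[C@H]1[C@H](O)[C@@H]([C@H]([C@@H](O1)C)O)O)c(o2)-c1ccc(O)c(c1)O)=O)[O:9][C@H:11]1[C@@H:12]([C@H:2]([OH:7])[C@H:5]([C@H:1]([CH3:4])[O:10]1)[OH:6])[O:8]C(C)=O`.

Start and end are drawn alike, with every bond kept, and all the motion belongs to the ring C11-C12-C2-C5-C1-O10, in which O10 is the ring oxygen. What happens here is a tetrahydropyran ring passing out of its chair. C11 sits beside O10 and carries O9, the oxygen that ties this sugar to the benzene ring of the fused core. That core also bears a methoxy group, a phenolic hydroxyl group, a ketone, a dihydroxyphenyl ring and another sugar, none of them part of the moving ring. Both energies and geometries are those of OrbMol v2, a neural network potential.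

Now walk around the ring from C11. C12 carries O8, the ester oxygen of an acetate group. C2 carries O7, a hydroxyl oxygen whose hydrogen is H7. C5 carries the hydroxyl oxygen O6, and C1 carries the methyl carbon C4, with O10 completing the ring back to C11.

The drawing gives us these bonds and the stereocentres, yet it leaves the ring's shape open. Which way does each group point at the start? O9 on C11 is axial, O8 on C12 is axial, O7 on C2 is equatorial, O6 on C5 is equatorial and C4 on C1 is equatorial in the starting chair. The path starts from this chair, which need not be the lower one.

Which shapes lie at the ends of the path? From the chair the ring goes over to a twist-boat. How deep does the ring pucker along the way? The ring's puckering amplitude goes from 0.55 Å in the chair to 0.63 Å at the top of the barrier and to 0.77 Å in the twist-boat. Does the hydroxyl hydrogen H7 stay put during all this? A turn about C2-O7 comes with the motion. The step ends before the opposite chair, which was not computed.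

With the shapes in hand, we can answer your question. Barriers start from the starting form, as gas-phase electronic energy. The ring climbs a 9.8 kcal/mol barrier on its way out of the chair. The path began from one initial conformer. The second minimum sits 5.9 kcal/mol above the first, and the path also holds a barrier of 3.9 kcal/mol for the way back. The potential imitates ωB97M-V/def2-TZVPD.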